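Let us start with what the forecaster has on the board and what it lacks. It sees the open chain `[H]/[N:9]=[N:4]\[C:2](C)=[C:1](O)O` and the closed product `C[C:2]1=[N:4][NH:9][C:1]1(O)O`, it is told which bonds change, and it knows the method and the medium. It sees no energy, no distance and no bond order.

We can read the drawing ourselves. Four atoms lie in a row, N9, N4, C2 and C1. C1 carries two hydroxyl groups, C2 carries a methyl group, and N9 carries a hydrogen. In the product the two ends of the row are joined, so a ring closes. C1-N9 forms. C1-C2 drops to a single bond, C2-N4 rises to a double bond, and N4-N9 drops to a single bond.

Now the forecaster's argument. The forecaster pictured the step as an electrocyclic closure of four pi electrons over four atoms. It reasoned that such a closure should be costly, since the new sigma bond would form only once both termini had rotated out of conjugation. The forecaster thought the two hydroxyl groups on C1 would take something off that cost, and it thought the methyl group would be a spectator. It expected N9 to have to swing its lone pair toward C1 as the chain curls, at some cost in twisting. The forecaster judged that the product would lie above the reactant, so it expected a late transition state. From that it inferred that the new bond should already be short at the saddle point.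

Let us walk through the computed path, geometry before energy. At the saddle point the reacting atoms form a ring of four atoms, and the optimised structure has C1-N9 at 2.18 Å at the transition state. On that distance, the forecast of 2.05 Å for C1-N9 is 0.13 Å shorter than the calculated value and counts as a hit. For reference, the closed ring ends with C1-N9 at 1.51 Å at the product end of the path.

A word on definitions as we go on: by bond order is meant the Wiberg bond order in the IAO basis, by charge the IAO charge, at B3LYP-D3(BJ)/def2-SVP. The saddle point shows C1-N9 with a bond order of 0.47 at the transition state and C1-C2 with a bond order of 1.06. Along the rest of the chain we find C2-N4 with a bond order of 1.71 and N4-N9 with a bond order of 1.23.

Next the height of the climb, and for that we fix the convention: what follows is electronic energy at M06-2X/def2-TZVP on geometries from B3LYP-D3(BJ)/def2-SVP in the gas phase wherever nothing else is named, with each barrier counted from the minimum at the reactant end of the path. The calculation gives a barrier of 37.0 kcal/mol in electronic energy above the minimum at the reactant end of the path at M06-2X/def2-TZVP//B3LYP-D3(BJ)/def2-SVP in the gas phase. The blind forecast of 38.0 kcal/mol for the barrier in electronic energy above the minimum at the reactant end of the path at M06-2X/def2-TZVP//B3LYP-D3(BJ)/def2-SVP in the gas phase lies 1.0 kcal/mol over the calculated value and counts as a hit.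

What remains is where the saddle point lies along the path. The path has a single stage, and C1-N9 has made 46% of its change in bond order at the transition state. As to its position, the blind forecast that the transition state would be late does not hold: the transition state is central.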